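What has to change in `[CH3:8][OH:5].CC(C)(c1cccc(F)c1)[CH:9]=[O:3]>>[CH2:8]=[O:5].CC(C)(c1cccc(F)c1)[CH2:9][OH:3]`, and how high is the barrier of that step?

Two bonds have to be made, H8-C9 and H5-O3, and two have to be broken, H8-C8 and O5-H5. As drawn, from left to right, this step is an uncatalysed transfer of two hydrogens from an alcohol to a carbonyl group. The alcohol is methanol: C8 carries three hydrogens, H8 among them, and is joined to O5, which carries H5. The carbonyl partner is an aldehyde. Its carbonyl carbon C9 carries one hydrogen and a double bond to O3, and its remaining bond runs to a quaternary carbon. That quaternary carbon bears two methyl groups and a benzene ring, and the ring has a fluorine atom meta to the point of attachment. None of these groups carries a label, and they stand unchanged on both sides of the arrow. No atom on either side has a formal charge. The step involves six atoms: C8, O5 and H5 and H8 on the methanol side, C9 and O3 on the aldehyde side. Each hydrogen stays on its own kind of atom: H8 passes from carbon to carbon, H5 from oxygen to oxygen. On the right stand two new molecules. One is formaldehyde, where C8-O5 rises to a double bond and C8 keeps its two unnamed hydrogens. The other is a primary alcohol, where C9-O3 drops to a single bond, C9 now bears two hydrogens and O3 bears the former H5.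

The geometries come from B3LYP-D3(BJ)/def2-SVP; the barriers, electronic energies in the gas phase, count from the separated molecules. The barrier of this step: 21.6 kcal/mol at B3LYP-D3(BJ)/def2-SVP; 27.2 kcal/mol at B3LYP-D3(BJ)/def2-TZVP; the move, +5.6 kcal/mol. That move has a median of +5.4 kcal/mol in its class (38 steps computed alike) and runs from +4.4 kcal/mol to +6.1 kcal/mol in eight of ten: this step lies inside that span. The barrier at B3LYP-D3(BJ)/def2-SVP with the class's median added came within 1.0 kcal/mol of the barrier at B3LYP-D3(BJ)/def2-TZVP in eight of ten or more of these steps: allow for as much on a next step of the class. Held against this step: the sum, 27.0 kcal/mol, lies 0.2 kcal/mol from the barrier at B3LYP-D3(BJ)/def2-TZVP, 27.2 kcal/mol: inside the allowance.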